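`CO[C:9](=O)[C@@:5]1(C)[CH:1]=[CH:3][CH:4]=[C:7]1Cl`

C5 is the ring carbon outside both double bonds of the five-membered ring: it carries a methyl group and the ester group, attached through C9. Its neighbour C7 carries the chlorine and is doubly bonded to C4, and the other ring double bond is C1-C3. As drawn: `CO[C:9](=O)[C@@:5]1(C)[CH:1]=[CH:3][CH:4]=[C:7]1Cl>>CO[C:9](=O)[C@@:7]1(Cl)[C:5](C)=[CH:1][CH:3]=[CH:4]1`.

As drawn, from left to right, this step is a [1,5]-sigmatropic shift of an acyl group around a cyclopentadiene ring.

C9-C7 forms and C9-C5 breaks, so the ester group ends up on the chlorine-bearing carbon and C5 keeps the methyl group. Around the ring, C5-C1 rises to a double bond, C4-C3 rises to a double bond, C7-C4 drops to a single bond and C3-C1 drops to a single bond.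

The saddle point and the minima on both sides were optimised at B3LYP-D3(BJ)/def2-SVP, and each other level is a single point on those geometries. How high is the barrier for this passage of the ester group from C5 to C7 at each level? And how far does each number stand from the one at the geometry's own level?

Here the level is B3LYP-D3(BJ)/def2-SVP in the gas phase, energies are told in electronic energy and a barrier is measured from the reactant at its lowest located minimum, save where something else is named. Start with a 32.2 kcal/mol barrier above the reactant at its lowest located minimum, in electronic energy at B3LYP-D3(BJ)/def2-SVP in the gas phase. Next comes a 33.6 kcal/mol barrier above the reactant at its lowest located minimum, in electronic energy at M06-2X/def2-TZVP//B3LYP-D3(BJ)/def2-SVP in the gas phase. The calculation then places beside it a 31.7 kcal/mol barrier above the reactant at its lowest located minimum, in electronic energy at PBE0-D3(BJ)/def2-TZVP//B3LYP-D3(BJ)/def2-SVP in the gas phase. Three levels remain, taken one basis set after another. The opening one has a 34.2 kcal/mol barrier above the reactant at its lowest located minimum, in electronic energy at ωB97X-D/def2-SVP//B3LYP-D3(BJ)/def2-SVP in the gas phase. The second has a 34.8 kcal/mol barrier above the reactant at its lowest located minimum, in electronic energy at ωB97X-D/def2-TZVP//B3LYP-D3(BJ)/def2-SVP in the gas phase. The third has a 34.8 kcal/mol barrier above the reactant at its lowest located minimum, in electronic energy at ωB97X-D/6-311+G(d,p)//B3LYP-D3(BJ)/def2-SVP in the gas phase.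

Now the reaction energies, in the same order of levels. Going from `CO[C:9](=O)[C@@:5]1(C)[CH:1]=[CH:3][CH:4]=[C:7]1Cl` to `CO[C:9](=O)[C@:7]1(Cl)[CH:4]=[CH:3][CH:1]=[C:5]1C`, with the ester group and the chlorine now sharing C7, the starting entry is a reaction energy of 0.4 kcal/mol between the reactant and the product, each at its lowest located minimum, in electronic energy at B3LYP-D3(BJ)/def2-SVP in the gas phase. Next stands a reaction energy of 1.8 kcal/mol between the reactant and the product, each at its lowest located minimum, in electronic energy at M06-2X/def2-TZVP//B3LYP-D3(BJ)/def2-SVP in the gas phase. Then comes a reaction energy of 1.7 kcal/mol between the reactant and the product, each at its lowest located minimum, in electronic energy at PBE0-D3(BJ)/def2-TZVP//B3LYP-D3(BJ)/def2-SVP in the gas phase. The basis-set series opens with a reaction energy of 1.1 kcal/mol between the reactant and the product, each at its lowest located minimum, in electronic energy at ωB97X-D/def2-SVP//B3LYP-D3(BJ)/def2-SVP in the gas phase. It continues with a reaction energy of 1.7 kcal/mol between the reactant and the product, each at its lowest located minimum, in electronic energy at ωB97X-D/def2-TZVP//B3LYP-D3(BJ)/def2-SVP in the gas phase. It closes with a reaction energy of 1.1 kcal/mol between the reactant and the product, each at its lowest located minimum, in electronic energy at ωB97X-D/6-311+G(d,p)//B3LYP-D3(BJ)/def2-SVP in the gas phase.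

Back to the barrier, and to the distance of each level from the geometry's own. To begin, from B3LYP-D3(BJ)/def2-SVP to M06-2X/def2-TZVP//B3LYP-D3(BJ)/def2-SVP the barrier, counted from the reactant at its lowest located minimum, rises by 1.4 kcal/mol; both barriers are in electronic energy in the gas phase. Next, from B3LYP-D3(BJ)/def2-SVP to PBE0-D3(BJ)/def2-TZVP//B3LYP-D3(BJ)/def2-SVP the barrier, counted from the reactant at its lowest located minimum, moves by 0.5 kcal/mol: the two values count as about the same; both barriers are in electronic energy in the gas phase. Within the basis-set series, from B3LYP-D3(BJ)/def2-SVP to ωB97X-D/def2-SVP//B3LYP-D3(BJ)/def2-SVP the barrier, counted from the reactant at its lowest located minimum, rises by 2.0 kcal/mol; both barriers are in electronic energy in the gas phase. Then, from B3LYP-D3(BJ)/def2-SVP to ωB97X-D/def2-TZVP//B3LYP-D3(BJ)/def2-SVP the barrier, counted from the reactant at its lowest located minimum, rises by 2.6 kcal/mol; both barriers are in electronic energy in the gas phase. And to close the series, from B3LYP-D3(BJ)/def2-SVP to ωB97X-D/6-311+G(d,p)//B3LYP-D3(BJ)/def2-SVP the barrier, counted from the reactant at its lowest located minimum, rises by 2.6 kcal/mol; both barriers are in electronic energy in the gas phase.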